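`OC[C@@H]1C[O:9][CH2:5][CH2:8]1`

Notes to self on one ring-opening step. The bonds that have to be made and broken: C8-H5 forms, C5-H5 breaks, C8-C5 breaks. The remaining changing bond, C5-O9, is drawn single in the reactant and double in the product.

The reactant is `OC[C@H]1CCOC1`, a five-membered cyclic ether carrying a hydroxymethyl group; with labels it reads `OC[C@@H]1C[O:9][CH2:5][CH2:8]1`. C5 is the ring carbon next to O9, and C8 is its carbon neighbour in the ring. H5 starts on C5 and ends on C8. With C8-C5 gone the ring is open, so C8 ends as a methyl group on the chain. C5 keeps a single hydrogen and stays attached to O9 alone. The product `[CH-:5]=[O+:9]C[C@H]([CH3:8])CO` is drawn with a formal positive charge on O9 and a formal negative charge on C5. The hydroxymethyl group and the stereocentre take no part in the bond changes.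

At the saddle point C5, H5 and C8 form a three-membered ring of reacting atoms, and C5-O9 lies outside that ring.

The saddle point and the minima on both sides of it were optimised at B3LYP-D3(BJ)/def2-SVP. The other levels are single points on those same geometries.

Questions for later reading. How high is the barrier for this hydrogen shift with ring opening? What does each of the other levels give for it? How high does the charge-separated product lie above the ether? By how much does each level move the barrier against the geometry's own level?

Convention before any energies: the level is B3LYP-D3(BJ)/def2-SVP in the gas phase and the energies are given in electronic energy, unless something else is named; a barrier is counted from the minimum at the reactant end of the path.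

Barriers: on the geometries optimised at B3LYP-D3(BJ)/def2-SVP, the saddle point's and those of the minima on both sides, the barrier in electronic energy above the minimum at the reactant end of the path in the gas phase comes to 82.7 kcal/mol at B3LYP-D3(BJ)/def2-SVP, 83.1 kcal/mol at B3LYP/def2-SVP and 85.1 kcal/mol at ωB97M-V/def2-TZVP.

Reaction energies next, in the same order of levels. For the geometry's own level the calculation finds a reaction energy of 65.1 kcal/mol in electronic energy between the minima at the two ends of the path at B3LYP-D3(BJ)/def2-SVP in the gas phase. The second level in the list yields a reaction energy of 64.8 kcal/mol in electronic energy between the minima at the two ends of the path at B3LYP/def2-SVP//B3LYP-D3(BJ)/def2-SVP in the gas phase. The third comes out with a reaction energy of 64.5 kcal/mol in electronic energy between the minima at the two ends of the path at ωB97M-V/def2-TZVP//B3LYP-D3(BJ)/def2-SVP in the gas phase.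

Now the shifts of the barrier. Set against B3LYP-D3(BJ)/def2-SVP, B3LYP/def2-SVP//B3LYP-D3(BJ)/def2-SVP moves the barrier, counted from the minimum at the reactant end of the path, by 0.5 kcal/mol, which counts as about the same, both in electronic energy in the gas phase. Set against B3LYP-D3(BJ)/def2-SVP, ωB97M-V/def2-TZVP//B3LYP-D3(BJ)/def2-SVP raises the barrier, counted from the minimum at the reactant end of the path, by 2.4 kcal/mol, both in electronic energy in the gas phase.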